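In the reaction as drawn, `CC(=O)[N:7]=[S@:2](c1ccc(Cl)cc1)[CH2:4][C:6](C)=[CH2:9]>>CC(=O)[N:7]([CH2:9][C:6](C)=[CH2:4])[S:2]c1ccc(Cl)cc1`, an acetyl group sits on N7, a para-chlorophenyl ring sits on S2, and a methyl group sits on C6, the middle carbon of the allyl unit C4, C6, C9. As drawn, from left to right, this step is a [2,3] rearrangement of an allyl sulfilimine to an N-allyl sulfenamide. The reactant is a neutral sulfilimine: S2 carries a double bond to N7 and holds the allyl unit through C4, a methylene carbon. Within that unit, C6 and C9 are joined by a double bond, and C9 is a terminal methylene carbon. The product is a neutral sulfenamide, in which N7 carries three substituents: the acetyl group, S2 and C9. Sulfur in the product is divalent, bonded to N7 and the aromatic ring. Reactant and product are isomers, with one molecule on each side. On the product side, C9-N7 forms and C4-S2 breaks. C6-C4 rises to a double bond, and C4 becomes the terminal methylene carbon of the product. C9-C6 drops to a single bond, and C9 becomes the methylene carbon attached to nitrogen. The sulfur-nitrogen bond is drawn double on the reactant side and single on the product side. S2 is a stereocentre in the reactant as drawn, and the product has no stereocentre. Everything here is at B3LYP-D3(BJ)/def2-SVP in the gas phase, the geometries and harmonic frequencies too; in this class one molecule becomes another; the two reaction energies told here are taken between the reactant and the product, each at its lowest located minimum, as the product side's energy less the reactant side's. This step's reaction energy is -30.2 kcal/mol in electronic energy and -29.1 kcal/mol with zero-point energy: a correction of +1.1 kcal/mol. Every vibration keeps some energy even at absolute zero, its zero-point energy, and the correction is the change of that energy; as many molecules leave as entered, and what changes is how stiff the vibrations are. Over all 17,607 computed steps in which one molecule becomes another, whatever their class, none larger than 26 non-hydrogen atoms, the median correction is 0.0 kcal/mol, four in five from -0.9 kcal/mol to +1.9 kcal/mol; without a class to go by, the rule by the count of molecules gives the estimate: the electronic reaction energy itself, with a margin of 1.9 kcal/mol. In this class by itself 70 steps are counted: a median correction of +1.1 kcal/mol, with four in five from +0.6 kcal/mol to +1.3 kcal/mol; the step told here stands inside that range. To estimate the reaction energy with zero-point energy of a further step of this class, add 1.1 kcal/mol to its electronic reaction energy and allow a margin of 0.5 kcal/mol (how far that range reaches from its median: at least four in five of the counted steps stay within that margin); the two margins come from how far the corrections scatter; the error of the level itself is in neither. Worked on this step, the rule by the count of molecules keeps -30.2 kcal/mol; the calculation has -29.1 kcal/mol; the two lie 1.1 kcal/mol apart, inside the count's margin of 1.9 kcal/mol. With the class's median, -30.2 kcal/mol plus 1.1 kcal/mol, the estimate for this step, -29.1 kcal/mol, meets the computed value to the tenth; the nearer estimate is the class's. Oxidised sulfur needs a larger basis than def2-SVP. This step's electronic reaction energy is better taken from ωB97M-V/def2-TZVP, which on the same geometries gives -23.7 kcal/mol.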